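`CC[C:4]#[N+:1][O-:7].CC/[CH:9]=[CH:3]/C=O`

Bonds to begin with. C4-C9 forms. O7-C3 forms. Those are the two new bonds, and I name them before anything else.

Now the molecules. One partner is `CC[C:4]#[N+:1][O-:7]`. It carries an ethyl group on C4, then N1 with a formal positive charge, then O7 with a formal negative charge. The other partner is `CC/[CH:9]=[CH:3]/C=O`. C9 bears an ethyl group, C3 bears the aldehyde group. The product is `CC[C:4]1=[N:1][O:7][C@H:3](C=O)[C@H:9]1CC`. I read it atom by atom: C4 to N1, N1 to O7, O7 to C3, C3 to C9, C9 back to C4. A ring of five atoms as drawn.

What else changes in the drawing? C4-N1 drops to a double bond. C9-C3 drops to a single bond. Nothing breaks outright.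

At the saddle point the reacting atoms form a ring of five atoms, and the aldehyde's carbonyl group is s-cis to the reacting C9-C3 double bond. That geometry, and the minima on both sides, were optimised at B3LYP-D3(BJ)/def2-SVP in the gas phase. Every other level is a single point on those structures.

Now I need energies, so I fix the convention: energies are given in electronic energy at B3LYP-D3(BJ)/def2-SVP in the gas phase, unless something else is named, and a barrier is counted from the separated molecules.

My questions. How high is the barrier at the geometry's own level? What does a change of level do to it? I take the shifts ahead of the barriers. I keep the name of the method and change the basis set. Going from B3LYP-D3(BJ)/def2-SVP to B3LYP-D3(BJ)/def2-TZVP//B3LYP-D3(BJ)/def2-SVP, in electronic energy in the gas phase, raises the barrier, counted from the separated molecules, by 3.9 kcal/mol. Next the other method, with its split-valence basis set. Going from B3LYP-D3(BJ)/def2-SVP to M06-2X/6-31G(d)//B3LYP-D3(BJ)/def2-SVP, in electronic energy in the gas phase, raises the barrier, counted from the separated molecules, by 4.2 kcal/mol. Then that method with the triple-zeta basis set. Going from B3LYP-D3(BJ)/def2-SVP to M06-2X/def2-TZVP//B3LYP-D3(BJ)/def2-SVP, in electronic energy in the gas phase, raises the barrier, counted from the separated molecules, by 8.8 kcal/mol.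

Shifts done. Now the barriers themselves, same order of levels. On the geometries optimised at B3LYP-D3(BJ)/def2-SVP, the saddle point's and those of the minima on both sides, the barrier in electronic energy above the separated molecules in the gas phase comes to 7.3 kcal/mol at B3LYP-D3(BJ)/def2-SVP, 11.2 kcal/mol at B3LYP-D3(BJ)/def2-TZVP, 11.5 kcal/mol at M06-2X/6-31G(d) and 16.1 kcal/mol at M06-2X/def2-TZVP.

One question remains: what does the step release overall? I go through the same four levels again. For the geometry's own level the calculation finds a -37.5 kcal/mol reaction energy in electronic energy between the separate, relaxed molecules of the two sides at B3LYP-D3(BJ)/def2-SVP in the gas phase. The next single point has a -32.5 kcal/mol reaction energy in electronic energy between the separate, relaxed molecules of the two sides at B3LYP-D3(BJ)/def2-TZVP//B3LYP-D3(BJ)/def2-SVP in the gas phase. The third entry is a -47.7 kcal/mol reaction energy in electronic energy between the separate, relaxed molecules of the two sides at M06-2X/6-31G(d)//B3LYP-D3(BJ)/def2-SVP in the gas phase. The fourth is a -40.2 kcal/mol reaction energy in electronic energy between the separate, relaxed molecules of the two sides at M06-2X/def2-TZVP//B3LYP-D3(BJ)/def2-SVP in the gas phase.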